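Start with what is drawn. The reactant `N[C:5](=[O:6])[C:4](N)=[C:2](O)O` is an open chain of four reacting atoms: O6, C5, C4 and C2. C5 is a carbonyl carbon that also carries an amino group, which makes this end a primary amide. C4 bears a second amino group. C2, at the other end, carries two hydroxyl groups and is drawn with a double bond to C4. In the product `N[C:5]1=[C:4](N)[C:2](O)(O)[O:6]1` the chain has become a ring of four atoms. C2-O6 forms, and it is the only new bond; nothing breaks. C2-C4 drops to a single bond, C5-C4 rises to a double bond, and C5-O6 drops to a single bond. C2 ends up with three oxygen atoms on it.

What would one expect from that alone? The forecaster reasoned that closing a small ring from an open conjugated chain should cost energy and should take away the conjugation. It reasoned that the amino groups would push electron density along the chain and that the two hydroxyl groups would let C2 take it up, so the barrier should come out under that of an unsubstituted chain. The forecaster thought the amide end would keep the open form the better one, so the step was expected to go up in energy. From this it reasoned that the transition state should look like the ring, with the new bond already short. The forecaster pictured one smooth motion, and it thought no intermediate and no hidden second event would appear.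

Now along the path, from the open chain to the ring. Two conventions come in here: the level is B3LYP-D3(BJ)/def2-SVP in the gas phase and the energies are given in electronic energy, unless something else is named; a barrier is counted from the minimum at the reactant end of the path. Also, bond orders are Wiberg bond orders in the IAO basis.

The thing to watch is the gap between the carbonyl oxygen and the carbon with the two hydroxyl groups. At the reactant end of the bond changes the calculation finds that at 4% of the stretch of the path in which the bonds change the electronic energy at B3LYP-D3(BJ)/def2-SVP in the gas phase is 52.7 kcal/mol above the minimum at the reactant end of the path, with C2-O6 at 2.36 Å (bond order 0.07).

Next, look at the same gap at the top of the profile, where at 55% of that stretch the energy is 59.0 kcal/mol, with C2-O6 at 1.98 Å (bond order 0.37). Where does the saddle point sit? The transition state lies at 55% of the stretch of the path in which the bonds change. On its position, the blind forecast that the transition state would be late does not hold: judged by how far the bond changes have come, the transition state is central.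

How many stages does the path have? The forecast that the path would run in one stage holds: along the path the bonds change in one stage.

That leaves the height. The path's own top corresponds to a barrier of 59.0 kcal/mol in electronic energy above the minimum at the reactant end of the path at B3LYP-D3(BJ)/def2-SVP in the gas phase. Energies recomputed on the same geometries give a barrier of 54.0 kcal/mol in electronic energy above the minimum at the reactant end of the path at ωB97M-V/def2-TZVP//B3LYP-D3(BJ)/def2-SVP in the gas phase. As for the size of the climb, the blind forecast of 35.0 kcal/mol for the barrier in electronic energy above the minimum at the reactant end of the path at B3LYP-D3(BJ)/def2-SVP in the gas phase lies 24.0 kcal/mol under the calculated value.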